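Let us put the step on the board: `C(F)(F)(F)c1nn(cc1C(=O)N(c1c(sc[c:6]1)CC)C[CH:4]=[CH2:3])C>>N1(C(=O)c2c(nn(C)c2)C(F)(F)F)c2c(sc[c:6]2[CH2:3][CH:4]C1)CC`. We have one bond to make, C3-C6, and no bond breaks in this drawing. C3-C4 drops to a single bond. What happens here is a closure of a six-membered ring by an aryl radical onto an allyl group.

What sits on and next to the reacting atoms? C6 is the radical carbon of a thiophene ring. One neighbour of C6 is a ring carbon with a hydrogen, and the other is the ring carbon that bears the amide nitrogen. An ethyl group stands on the thiophene carbon beside sulfur. The amide nitrogen also carries the allyl group, whose methylene is joined to C4, and C3 is the terminal carbon. The amide carbonyl leads to a pyrazole ring with a methyl group on one ring nitrogen and a trifluoromethyl group on a ring carbon. In the product, a new six-membered ring is fused to the thiophene, and the radical centre stands on C4.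

Now we draw the transition state. How wide is the gap between C3 and C6 there? The computation finds a C3-C6 length of 2.35 Å at the saddle point, set against C3-C6 measuring 1.50 Å at the path's end. And what of C3-C4? We compare C3-C4 measuring 1.32 Å at the path's reactant end, C3-C4 measuring 1.34 Å in the transition state and C3-C4 measuring 1.49 Å at the path's end.

Next we turn to energies. For these, the measure is gas-phase electronic energy, from the minimum at the start of the path. OrbMol v2 (a neural network potential) produced the energies and coordinates. How high is the climb to the transition state? This step has a barrier that comes to 3.9 kcal/mol. And where does the step come out? The computed balance is a reaction energy that comes to -41.3 kcal/mol from the first minimum to the last. The path was followed from one initial conformer. The potential was trained to match ωB97M-V/def2-TZVPD.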